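`CO[CH2:5][C:7][Cl:3]`

Look first at what sits on the two reacting carbons. C7 carries a chlorine, Cl3, and its one other neighbour is C5; you find no hydrogen on it. C5, right next to it, carries a methoxy group through the oxygen, and it also carries two hydrogens, one of them named H5. Here is the reaction as drawn: `CO[CH2:5][C:7][Cl:3]>>CO/[CH:5]=[CH:7]/[Cl:3]`. As drawn, from left to right, this step is a 1,2-shift of hydrogen in a singlet carbene.

Which atom is the carbene centre? C7, the carbon with two neighbours, Cl3 and C5. Which atoms belong to the methoxy group? An oxygen bonded to C5 and a methyl group on that oxygen, which places the methyl carbon two bonds out from C5. Reactant and product hold the same atoms, and neither molecule carries a formal charge.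

Now, which hydrogen moves, and where does it go? You follow H5. The H5-C5 bond breaks and the H5-C7 bond forms, in the same step, and H5 travels between two directly bonded carbons. How many bonds are made and lost outright? One of each. What about the other hydrogen on C5? It stays there, and the methoxy group stays there too. Cl3 also keeps its place on C7.

What is new in the product? C5-C7 rises to a double bond. C7 now bears Cl3 and the former H5, C5 bears the methoxy group and one hydrogen, and the methoxy group and Cl3 are drawn on opposite sides of that double bond.

Gas phase, electronic energies, barriers from the reactant at its lowest located minimum; the geometries come from B3LYP-D3(BJ)/def2-SVP. 5.2 kcal/mol at B3LYP-D3(BJ)/def2-SVP, 5.5 kcal/mol at B3LYP-D3(BJ)/def2-TZVP: this step's barrier moves by +0.3 kcal/mol between the two. That move has a median of +1.0 kcal/mol in its class (117 steps computed alike) and runs from +0.3 kcal/mol to +1.8 kcal/mol in eight of ten: this step lies at the lower edge of that span. What to allow for on a next step of this class computed alike: 0.8 kcal/mol around the barrier at B3LYP-D3(BJ)/def2-SVP with the class's median added, as in eight of ten or more of these steps. For this step the sum is 6.2 kcal/mol and the barrier at B3LYP-D3(BJ)/def2-TZVP 5.5 kcal/mol: 0.7 kcal/mol apart, within the allowance; with nothing added the two barriers lie 0.3 kcal/mol apart; this step is itself among the 117 steps counted.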